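`O=c1o[cH:3][cH:5][cH:2][c:4]1F.[CH:1]#[CH:8]>>O=C1O[C@H:3]2[CH:5]=[CH:2][C@:4]1(F)[CH:1]=[CH:8]2`

`O=c1o[cH:3][cH:5][cH:2][c:4]1F.c1ccc([C:8]#[CH:1])nc1>>O=C1O[C@H:3]2[CH:5]=[CH:2][C@:4]1(F)[CH:1]=[C:8]2c1ccccn1`

Read from left to right, both reactions drawn here are of one class: each is a Diels-Alder reaction of a 2-pyrone with an alkyne.

One thing differs between the two drawings: C8 of the alkyne carries a hydrogen in the hydrogen member and a 2-pyridyl group in the 2-pyridyl member. C8 is itself a reacting atom, so the group sits directly on a carbon that takes on a new bond. The 2-pyridyl group is a six-membered ring with one nitrogen, joined to C8 through the ring carbon next to that nitrogen. C1 carries a hydrogen in both members, which makes the alkyne of the hydrogen member plain acetylene.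

The other partner is the same pyrone in both members: a six-membered ring of one oxygen, a carbonyl carbon and four further carbons. C3 stands next to the ring oxygen. C4 stands next to the carbonyl carbon and carries a fluorine. C5 and C2 lie between C3 and C4, and these four carbons make up the diene.

In both members two bonds form, C4-C1 and C3-C8, and no bond breaks. C5-C3 and C4-C2 drop to single bonds, and C2-C5 rises to a double bond. C1-C8 goes from a triple bond to a double bond.

Each product is a bridged bicyclic lactone with C3 and C4 as bridgeheads, and the fluorine stays on C4. Three bridges link them: the ring oxygen with the carbonyl carbon, the C5 and C2 pair, and the C1 and C8 pair. In the product of the 2-pyridyl member, the 2-pyridyl group stands on C8, next to bridgehead C3.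

The kind of energy and the level stay the same throughout: electronic energy, at B3LYP-D3(BJ)/def2-SVP; a barrier means, for both members, the height above the separated molecules; the geometries come from the gas phase for both media; no lower barrier is named where the two lie within 1.0 kcal/mol.

The hydrogen member comes to a barrier of 17.4 kcal/mol in the gas phase, the 2-pyridyl member to one of 13.5 kcal/mol, a gap of 3.9 kcal/mol with the 2-pyridyl member as the lower.

For the hydrogen member the barrier in a conductor-like polarizable continuum model of toluene is 18.1 kcal/mol, for the 2-pyridyl member it is 15.3 kcal/mol: the two lie 2.8 kcal/mol apart, and the 2-pyridyl member has the lower barrier.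

Between the gas phase and the conductor-like model of toluene the two barriers move by +0.7 kcal/mol (the hydrogen member) and +1.8 kcal/mol (the 2-pyridyl member); with its sign, as the 2-pyridyl member's barrier less the hydrogen member's, the gap reads -3.9 kcal/mol and then -2.8 kcal/mol: a move of 1.1 kcal/mol.

With 533 pairs of 315 reactions of this class counted, barriers move by 0.7 kcal/mol in the median, gaps by 0.2 kcal/mol, each taken without its sign; in eight of ten pairs the gap moves by 0.5 kcal/mol at most; the order that is called in the gas phase, in 344 pairs, stands in the conductor-like model of toluene in 320, is turned round in none and is too close to call in 24; the count holds this pair too.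

When a further pair of the class is taken up, the estimate of the gap in the conductor-like model of toluene is the gap in the gas phase, to within 0.5 kcal/mol in eight cases of ten; the barriers themselves move at least twice as far: 0.7 kcal/mol in the median against 0.2 kcal/mol; these numbers are on the change of medium alone, not on how true the continuum model is.

The gap of this pair moves by 1.1 kcal/mol, which lies beyond the 0.5 kcal/mol of eight in ten; the pair's order holds: the 2-pyridyl member has the lower barrier in the gas phase and in the conductor-like model of toluene.

How often such an estimate holds was counted on some computed cases of the class; for further cases it may hold less often.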